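Notes to self on the allyl cyanate step, `c1coc([C@@H:2]([CH:7]=[CH2:8])[O:4][C:6]#[N:9])c1>>c1coc(/[CH:2]=[CH:7]\[CH2:8][N:9]=[C:6]=[O:4])c1`. Start from the drawing of `c1coc([C@@H:2]([CH:7]=[CH2:8])[O:4][C:6]#[N:9])c1`. C2 is the stereocentre and carries three groups: the furan ring, the vinyl group made of C7 and C8, and the oxygen O4 of the cyanate. O4 is bonded to C6, and C6 is triply bonded to the terminal nitrogen N9. C8 is the unsubstituted methylene end of the alkene.

Now the product, `c1coc(/[CH:2]=[CH:7]\[CH2:8][N:9]=[C:6]=[O:4])c1`. The nitrogen N9 sits on C8, and the oxygen is no longer attached to C2. So N9-C8 forms and O4-C2 breaks. Around these two, the drawn multiple bonds move over by one position. C2-C7 rises to a double bond, and this new alkene stands next to the furan ring. C7-C8 drops to a single bond. In the cyanate part, N9-C6 goes from triple to double as drawn, and C6-O4 rises to a double bond, which leaves an isocyanate group on the methylene carbon. At the saddle point the reacting atoms C2, C7, C8, N9, C6 and O4 form a ring of six atoms.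

The saddle point and the minima on both sides were optimised at B3LYP-D3(BJ)/def2-SVP; every other level is a single point on those structures. Questions to carry along: how high is the barrier at the geometry's own level, and what does each other level make of it? What is the reaction energy at each?

Convention for the energies: barriers are counted from the reactant at its lowest located minimum; unless something else is named they are given in electronic energy, in the gas phase, at B3LYP-D3(BJ)/def2-SVP. At the geometry's own level the calculation finds a barrier in electronic energy above the reactant at its lowest located minimum at B3LYP-D3(BJ)/def2-SVP in the gas phase that comes to 7.9 kcal/mol. Across the step it comes with a -37.6 kcal/mol reaction energy in electronic energy between the separate, relaxed molecules of the two sides at B3LYP-D3(BJ)/def2-SVP in the gas phase.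

Next level by name. The single points yield a barrier in electronic energy above the reactant at its lowest located minimum at M06-2X/6-31G(d)//B3LYP-D3(BJ)/def2-SVP in the gas phase that comes to 17.3 kcal/mol. As for the shift, going from B3LYP-D3(BJ)/def2-SVP to M06-2X/6-31G(d)//B3LYP-D3(BJ)/def2-SVP, in electronic energy in the gas phase, raises the barrier, counted from the reactant at its lowest located minimum, by 9.4 kcal/mol. For the whole step this level has a -30.3 kcal/mol reaction energy in electronic energy between the separate, relaxed molecules of the two sides at M06-2X/6-31G(d)//B3LYP-D3(BJ)/def2-SVP in the gas phase.

Then the third level. Here the step has a barrier in electronic energy above the reactant at its lowest located minimum at PBE0-D3(BJ)/def2-TZVP//B3LYP-D3(BJ)/def2-SVP in the gas phase that comes to 10.0 kcal/mol. Its companion is a -36.1 kcal/mol reaction energy in electronic energy between the separate, relaxed molecules of the two sides at PBE0-D3(BJ)/def2-TZVP//B3LYP-D3(BJ)/def2-SVP in the gas phase. Against the geometry's own level, going from B3LYP-D3(BJ)/def2-SVP to PBE0-D3(BJ)/def2-TZVP//B3LYP-D3(BJ)/def2-SVP, in electronic energy in the gas phase, raises the barrier, counted from the reactant at its lowest located minimum, by 2.1 kcal/mol.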